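`CC[N+:5](=[CH2:6])[O-:8].C/[N:1]=[CH:9]/CC(F)F`

Begin with the ring of five reacting atoms at the saddle point, N1, C9, O8, N5 and C6, and take the reaction as drawn: `CC[N+:5](=[CH2:6])[O-:8].C/[N:1]=[CH:9]/CC(F)F>>CC[N:5]1[CH2:6][N:1](C)[C@H:9](CC(F)F)[O:8]1`. The step drawn here, read from left to right, is a 1,3-dipolar cycloaddition of a nitrone to an imine. What are the two molecules? On the left you have the nitrone: N5 carries an ethyl group and a formal positive charge, O8 is bonded to N5 and carries a formal negative charge, and C6 is a methylene end joined to N5 by a double bond. Its partner is the imine: N1 carries a methyl group and is joined by a double bond to C9, and C9 carries one hydrogen and a difluoroethyl group, whose two fluorines share the terminal carbon. Which bonds change? Two bonds form: C6-N1 joins the methylene end of the nitrone to the imine nitrogen, and O8-C9 joins the nitrone oxygen to the imine carbon. C6-N5 drops to a single bond, and so does N1-C9. What is new in the product? It has a ring closed by those two new bonds, N5 and O8 have lost their formal charges, and C9, now a stereocentre, bears O8, N1, its hydrogen and the difluoroethyl group. The transition state is exo: the methyl group on N1 points away from N5.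

The two barriers are taken from the separated molecules; one level serves throughout, B3LYP-D3(BJ)/def2-SVP, for geometries and harmonic frequencies too; free energies are for ideal gases at 1 atm each, 298.15 K; in this class two molecules meet at the saddle point. A Gibbs free energy of activation adds to the electronic barrier the changes in zero-point energy, thermal enthalpy and, times minus the temperature, entropy. A correction of +15.1 kcal/mol leads from this step's barrier of 9.7 kcal/mol in electronic energy to 24.8 kcal/mol in free energy. Taken alone the entropy term amounts to +14.1 kcal/mol; joining two freely moving molecules into one unit at the saddle point trades translation and rotation for vibration. In the 64 steps counted for this class the median correction is +15.0 kcal/mol, four in five from +14.4 kcal/mol to +15.8 kcal/mol; this step's correction lies inside that range. For a further step of the class: its electronic barrier plus 15.0 kcal/mol, margin 0.8 kcal/mol: enough in at least four of five counted steps. 9.7 kcal/mol plus 15.0 kcal/mol makes 24.7 kcal/mol; computed: 24.8 kcal/mol; the gap, 0.1 kcal/mol, lies inside the margin.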